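`c1ccc([C:4]#[N+:8][CH2-:2])cc1.c1coc([C:7]#[N:3])n1`

Two bonds have to be made, C4-C7 and C2-N3, and none has to break outright; the reaction as drawn is `c1ccc([C:4]#[N+:8][CH2-:2])cc1.c1coc([C:7]#[N:3])n1>>c1ccc([C:4]2=[N:8][CH2:2][N:3]=[C:7]2c2ncco2)cc1`. As drawn, from left to right, this step is a 1,3-dipolar cycloaddition of a nitrile ylide to a nitrile.

Start with the left-hand partner, because that is where the drawing carries its charges. Its reacting part is a chain of three atoms, C4, N8 and C2. C4 carries a phenyl ring and has no other substituent beside its link to N8. N8 has the formal positive charge and no group of its own. C2 is a methylene end, with two hydrogens and the formal negative charge.

The right-hand partner is a nitrile, and its cyano group is made up of C7 and N3. C7 hangs on a five-membered ring of three carbons, one oxygen and one nitrogen. The ring carbon that holds C7 is bonded directly to both that oxygen and that nitrogen. N3 is the open end of the cyano group and carries nothing apart from its link to C7.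

Now match the ends by their labels. C4, with the phenyl ring, meets C7, with the oxygen-and-nitrogen ring, so the two carbons that bear ring substituents become neighbours. C2, the methylene end, meets N3, the unsubstituted end. C7-N3 is a triple bond in the nitrile and stands as a double bond in the product, and C4-N8 likewise goes from a triple bond in the nitrile ylide to a double bond.

The product has a new five-membered ring, and it runs from C4 to N8, on to C2, on to N3, on to C7 and back to C4. C2 now sits between the two nitrogens, and its two hydrogens stay on it. They are the only hydrogens on that new ring. The phenyl ring stays on C4 and the other ring stays on C7, and both come through as drawn with their own bonds untouched. Every atom of both partners ends up in the product, so this is a straight addition with nothing lost. The separated charges on N8 and C2 are gone, and the product is drawn neutral.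

Energies are electronic, at B3LYP-D3(BJ)/def2-SVP in the gas phase, counted from the complex of the two partners; how far a bond has come means the share made of its change in Wiberg bond order between the path's two ends. This step's barrier is 9.0 kcal/mol and its reaction energy -55.3 kcal/mol. At the saddle point C4-C7 measures 2.23 Å (bond order 0.27) and C2-N3 measures 2.41 Å (bond order 0.21). The 32 steps of its class, computed alike, have a median of 23% for how far the two forming bonds have come at the saddle point, and eight of ten lie between 18% and 24%; here it is 23% on the mean: this step lies at that median. Halved at the median of their reaction energies, -57.0 kcal/mol, these steps show a median of 22% at the saddle points of the more downhill half and of 24% in the other half: in this class the bonds have come less far at the saddle points of the more downhill steps; this step is of the less downhill half. Three classes, computed alike and ordered by their median reaction energies, each with that median and, behind it, the median of how far the bonds have come at its saddle points: this step's own class, 32 steps: -57.0 kcal/mol, 23%; 50 steps of the kind a 1,3-dipolar cycloaddition of a nitrile oxide to a carbonyl group: -28.4 kcal/mol, 30%; 35 steps of the kind a [2+2] cycloreversion of a cyclobutanone to a ketene and an alkene: +22.7 kcal/mol, 52%. Eight of ten or more of the steps of this step's class keep within 5 points of its median; allow for as much on a next step of the class; less far the more downhill that next step is.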